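`C[c:8]1oc(=O)[cH:7][cH:3][cH:6]1.OC[C:9]#[CH:4]>>C[C@@:8]12OC(=O)[C@@H:7]([CH:3]=[CH:6]1)[C:9](CO)=[CH:4]2`

`C[c:8]1oc(=O)[cH:7][cH:3][cH:6]1.FC(F)(F)[C:9]#[CH:4]>>C[C@:8]12OC(=O)[C@H:7]([CH:3]=[CH:6]1)[C:9](C(F)(F)F)=[CH:4]2`

As drawn, from left to right, either reaction is a Diels-Alder reaction of a 2-pyrone with an alkyne.

The hydroxymethyl member and the trifluoromethyl member differ in one group, the one on C9 of the alkyne: a hydroxymethyl group in the hydroxymethyl member, a trifluoromethyl group in the trifluoromethyl member. The pyrone is the same molecule in both. Its six-membered ring runs through C8, the ring oxygen, the carbonyl carbon, C7, C3 and C6, with a methyl group on C8, and its diene spans C7, C3, C6 and C8. The alkyne is terminal: C4 bears a hydrogen, C9 the varied group. In both members two bonds form, C7-C9 and C8-C4, and no bond breaks. C7-C3 drops to a single bond, as does C6-C8. C3-C6 rises to a double bond, and C9-C4 drops to a double bond. The varied group therefore stands directly on an atom that gains a bond. Each product is a bridged bicycle with bridgeheads C8 and C7, linked by three two-atom bridges: the ring oxygen with the carbonyl carbon, C6 with C3, and C4 with C9.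

No lower barrier is named where the two lie within 1.0 kcal/mol; one set of geometries, from B3LYP-D3(BJ)/def2-SVP, serves both levels; both members' barriers are counted from the separated molecules; every barrier below is an electronic energy in the gas phase. At B3LYP-D3(BJ)/def2-SVP, the hydroxymethyl member has a barrier of 18.1 kcal/mol and the trifluoromethyl member one of 16.4 kcal/mol; the trifluoromethyl member's is the lower by 1.7 kcal/mol. The hydroxymethyl member comes to a barrier of 22.0 kcal/mol at ωB97M-V/def2-TZVP, the trifluoromethyl member to one of 20.6 kcal/mol: the two lie 1.4 kcal/mol apart, and the trifluoromethyl member has the lower barrier. Set against B3LYP-D3(BJ)/def2-SVP, ωB97M-V/def2-TZVP moves the hydroxymethyl member's barrier by +3.9 kcal/mol and the trifluoromethyl member's by +4.2 kcal/mol: the gap (the trifluoromethyl member's barrier less the hydroxymethyl member's) goes from -1.7 kcal/mol to -1.4 kcal/mol and so moves by 0.3 kcal/mol. Taking the counted pairs of the class together, 533 pairs of 315 reactions, the sizes of the moves have these medians: 4.6 kcal/mol for a barrier, 0.6 kcal/mol for a gap; for eight of ten gaps the move is 1.4 kcal/mol or less; counted over the 344 pairs whose gap is called at B3LYP-D3(BJ)/def2-SVP: the same order at ωB97M-V/def2-TZVP in 251, the other order in 14, too close to call in 79; the count holds this pair too. Where a further pair of the class comes in, the gap at B3LYP-D3(BJ)/def2-SVP stands for the gap at ωB97M-V/def2-TZVP, give or take 1.4 kcal/mol in eight cases of ten; the barriers themselves move at least twice as far: 4.6 kcal/mol in the median against 0.6 kcal/mol; how true either level is lies outside these numbers. Worked on this pair: a move of 0.3 kcal/mol, within the 1.4 kcal/mol that eight of ten keep; the trifluoromethyl member has the lower barrier at B3LYP-D3(BJ)/def2-SVP and at ωB97M-V/def2-TZVP alike: the order holds.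

How often such an estimate holds was counted on some computed cases of the class; for further cases it may hold less often.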